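`C/[CH:2]=[CH:3]/[CH:1]=[CH:8]/C#N.N#C/[CH:5]=[CH:9]/Cl`

Let us start at the board with C2-C9 and C8-C5: these two bonds form, and no bond breaks outright. C3-C1 rises to a double bond, while C2-C3, C1-C8 and C9-C5 each drop to a single bond. Drawn out, the product holds a six-membered ring.

One group separates our two members. The cyano member starts from the diene `C/[CH:2]=[CH:3]/[CH:1]=[CH:8]/C#N`, the methoxy member from the diene `C/[CH:2]=[CH:3]/[CH:1]=[CH:8]/OC`, and `N#C/[CH:5]=[CH:9]/Cl` is the partner in both. The group that varies stands on C8, directly on an atom that gains a bond.

We put some questions on the board. What does this one change do to the barrier? What happens at C8, and at C5, the atom it bonds to? What happens along the other new bond, C2-C9?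

A word on the convention comes in here: what follows is electronic energy at ωB97M-V/def2-TZVP on geometries from B3LYP-D3(BJ)/def2-SVP in the gas phase wherever nothing else is named, with each barrier counted from the separated molecules. In the calculation, going from the methoxy member to the cyano member raises the barrier in electronic energy above the separated molecules at ωB97M-V/def2-TZVP//B3LYP-D3(BJ)/def2-SVP in the gas phase by 4.2 kcal/mol, from 17.7 kcal/mol to 21.9 kcal/mol.

Now we look inside each transition state, where the reacting atoms form a ring of six atoms, endo in each member. For what comes next, bond orders are Wiberg bond orders in the IAO basis and charges are IAO charges, at B3LYP-D3(BJ)/def2-SVP.

The group sits on C8. How far has C8-C5 come? C8-C5 stands at 28% of its change in bond order at the transition state of the methoxy member, and C8-C5 stands at 33% of its change in bond order at the transition state of the cyano member.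

Then we turn to the other new bond, C2-C9, and to the carbon that carries the chlorine. The two members are about the same in the share of its change in bond order that C2-C9 has made and the charge on C9, all at the transition state. How do the two new bonds stand against each other in the methoxy member? C2-C9 is further along than C8-C5 at the transition state of the methoxy member. And where on the path are we? The transition state is early in both members.

Where does each member end up? The reaction energy in electronic energy between the separate, relaxed molecules of the two sides at ωB97M-V/def2-TZVP//B3LYP-D3(BJ)/def2-SVP in the gas phase for the cyano member, -39.7 kcal/mol, is higher than that for the methoxy member, -42.4 kcal/mol. Back on the barrier, we add a second reading: the barrier in electronic energy above the separated molecules at B3LYP-D3(BJ)/def2-SVP in the gas phase for the cyano member, 15.8 kcal/mol, is higher than that for the methoxy member, 10.8 kcal/mol.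

Now the charges on the reacting carbons, beginning on the carbon that carries the group: the charge on C8 at the transition state of the cyano member, -0.16 e, is more negative than that at the transition state of the methoxy member, 0.12 e. At the other end of the diene, on the carbon with the methyl group, the charge on C2 at the transition state of the methoxy member, -0.11 e, is more negative than that at the transition state of the cyano member, -0.08 e. On the partner we look at the atom that meets C8 and carries a cyano group of its own: the charge on C5 at the transition state of the methoxy member, -0.24 e, is more negative than that at the transition state of the cyano member, -0.17 e.

Does the charge on C5 go along with the barrier in this pair?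

In this pair the lower barrier in electronic energy above the separated molecules at ωB97M-V/def2-TZVP//B3LYP-D3(BJ)/def2-SVP in the gas phase goes with the more negative charge on C5 at the transition state.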